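Start with what flanks the reacting atoms: in `CC(=O)[C@H]1[C@H](N(C)C)[C@@H:2]2[CH:7]=[CH:1][C@H:5]1[C:4](=O)[O:3]2>>O=[C:4]=[O:3].CC(=O)[C@H]1[C@H](N(C)C)[CH:2]=[CH:7][CH:1]=[CH:5]1` you find a dimethylamino group on the ring carbon bonded to C2 and an acetyl group on the ring carbon bonded to C5. As drawn, from left to right, this step is a retro-Diels-Alder loss of carbon dioxide from the bicyclic adduct of a 2-pyrone and an alkene. What does the reactant look like around those two atoms? C2 and C5 are its bridgeheads, each with one hydrogen, and three bridges of two atoms run between them. One bridge is the double bond C1-C7, with C7 on C2 and C1 on C5. The second is the pair of saturated ring carbons that carry the dimethylamino and acetyl groups. The third is a cyclic ester: O3 sits on C2, C4 sits on C5, and C4 also carries a carbonyl oxygen. Every ring you can trace through this bicycle has six members. Which bonds must go? Two bonds break, C5-C4 and C2-O3, and these are the two links between the ester bridge and the bridgeheads. O3-C4 rises to a double bond, and with the carbonyl oxygen on C4 you have carbon dioxide. What becomes of the bicycle? It opens to a six-membered carbon ring, a cyclohexadiene: C5-C1 rises to a double bond, C7-C2 rises to a double bond, and C1-C7 drops to a single bond. C2 now bears its hydrogen, C7 and the carbon with the dimethylamino group, and C5 bears its hydrogen, C1 and the carbon with the acetyl group. Gas phase, electronic energies, barriers from the reactant at its lowest located minimum; the geometries come from B3LYP-D3(BJ)/def2-SVP. The barrier of this step: 32.5 kcal/mol at B3LYP-D3(BJ)/def2-SVP; 39.5 kcal/mol at ωB97M-V/def2-TZVP; the move, +7.0 kcal/mol. The 244 steps of its class computed alike show +6.9 kcal/mol in the median for that change, eight of ten between +6.3 kcal/mol and +7.3 kcal/mol: this step lies inside that span. The barrier at ωB97M-V/def2-TZVP of a next step computed alike is estimated by its barrier at B3LYP-D3(BJ)/def2-SVP with the class's median added, give or take 0.6 kcal/mol: of the steps counted, eight of ten or more bear that out. This step's own barriers, 32.5 kcal/mol at B3LYP-D3(BJ)/def2-SVP and 39.5 kcal/mol at ωB97M-V/def2-TZVP, differ by 7.0 kcal/mol; with the median added the sum reads 39.4 kcal/mol and misses by 0.1 kcal/mol: within the allowance. This step is itself among the 244 steps counted.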